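I start from what is drawn: `N#C[C:6]1=[CH:7]C[CH:9]=[CH:5]1.C[C:4](C1CC1)=[S:3]>>C[C@@:4]1(C2CC2)[C@H:9]2C[C@H:7]([C:6](C#N)=[CH:5]2)[S:3]1`. The left molecule is a ring of five atoms. A cyano group sits on C6. C6 is bonded to C7, and C7 is a reacting carbon. The other reacting carbon is C9, and it carries one hydrogen. A methylene group links C7 and C9. On the right molecule, C4 bears a methyl group and a cyclopropyl group, and S3 is doubly bonded to C4.

As drawn, from left to right, this step is a hetero-Diels-Alder reaction of a diene with a thiocarbonyl compound.

Now I track the bonds. C9-C4 forms. C7-S3 forms. C5-C6 rises to a double bond. C9-C5 drops to a single bond. C6-C7 drops to a single bond. C4-S3 drops to a single bond. At the transition state the reacting atoms form a ring of six atoms, and its shape is endo, with cyclopropyl as the reference group.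

So one saddle point connects these structures. What number do I call its barrier? How far does that number move with the kind of energy? How far does it move with the level of theory?

I fix my convention now: the level is ωB97M-V/def2-TZVP//B3LYP-D3(BJ)/def2-SVP in the gas phase, the energies are given in electronic energy and a barrier is counted from the separated molecules, unless something else is named. The calculation gives a barrier that comes to 11.4 kcal/mol in electronic energy above the separated molecules at ωB97M-V/def2-TZVP//B3LYP-D3(BJ)/def2-SVP in the gas phase.

I go through the kinds of energy one at a time. I start with a barrier that comes to 13.0 kcal/mol in electronic energy with zero-point energy above the separated molecules at ωB97M-V/def2-TZVP//B3LYP-D3(BJ)/def2-SVP in the gas phase.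

Enthalpy is my next stop. The enthalpy of activation is the heat content of the saddle point minus that of the separated molecules, with the zero-point and thermal terms included. For this step I have a barrier that comes to 12.4 kcal/mol in enthalpy above the separated molecules at ωB97M-V/def2-TZVP//B3LYP-D3(BJ)/def2-SVP in the gas phase.

I turn to free energy and begin with the harmonic treatment. This step has a barrier that comes to 26.8 kcal/mol in free energy (harmonic, 1 atm) above the separated molecules at ωB97M-V/def2-TZVP//B3LYP-D3(BJ)/def2-SVP in the gas phase.

I change the treatment of the low modes. Now I have a barrier that comes to 27.2 kcal/mol in free energy (low modes after Grimme, 1 atm) above the separated molecules at ωB97M-V/def2-TZVP//B3LYP-D3(BJ)/def2-SVP in the gas phase.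

The standard state is the last thing I change. The harmonic treatment now gives a barrier that comes to 24.9 kcal/mol in free energy (harmonic, 1 M) above the separated molecules at ωB97M-V/def2-TZVP//B3LYP-D3(BJ)/def2-SVP in the gas phase. The treatment of the low modes gives a barrier that comes to 25.3 kcal/mol in free energy (low modes after Grimme, 1 M) above the separated molecules at ωB97M-V/def2-TZVP//B3LYP-D3(BJ)/def2-SVP in the gas phase.

I go back to the bare electronic energy and keep the geometries. Only the level changes. On the geometries optimised at B3LYP-D3(BJ)/def2-SVP, the saddle point's and those of the minima on both sides, the barrier in electronic energy above the separated molecules in the gas phase comes to 6.0 kcal/mol at B3LYP-D3(BJ)/def2-SVP, 11.3 kcal/mol at M06-2X/def2-TZVP, 3.8 kcal/mol at PBE0-D3(BJ)/def2-SVP and 11.4 kcal/mol at ωB97M-V/def2-TZVP.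

I take each shift in turn. Set against B3LYP-D3(BJ)/def2-SVP, M06-2X/def2-TZVP//B3LYP-D3(BJ)/def2-SVP raises the barrier, counted from the separated molecules, by 5.3 kcal/mol; both barriers are in electronic energy in the gas phase. Set against B3LYP-D3(BJ)/def2-SVP, PBE0-D3(BJ)/def2-SVP//B3LYP-D3(BJ)/def2-SVP lowers the barrier, counted from the separated molecules, by 2.2 kcal/mol; both barriers are in electronic energy in the gas phase.

Where does the step lead? It leads to `C[C@]1(C2CC2)S[C@@H]2C[C@H]1C=C2C#N`.

The path has a reaction energy of -14.1 kcal/mol in electronic energy between the minima at the two ends of the path at B3LYP-D3(BJ)/def2-SVP in the gas phase.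

The step has a reaction energy of -18.8 kcal/mol in electronic energy between the minima at the two ends of the path at ωB97M-V/def2-TZVP//B3LYP-D3(BJ)/def2-SVP in the gas phase.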